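`N#CC/[CH:4]=[CH:2]/[CH:8]=[CH:3]/CCC[CH:6]=[CH2:1]`

A methylene stands between the cyano group and C4, so that group sits one atom away from the reacting carbons. C4 is doubly bonded to C2, C8 is doubly bonded to C3, and a single bond joins C2 to C8. A chain of three methylene groups links C3 to C6, and C6 is doubly bonded to the terminal carbon C1. The step is drawn as `N#CC/[CH:4]=[CH:2]/[CH:8]=[CH:3]/CCC[CH:6]=[CH2:1]>>N#CC[C@@H:4]1[CH2:1][C@H:6]2CCC[C@@H:3]2[CH:8]=[CH:2]1`. The step drawn here, read from left to right, is an intramolecular Diels-Alder reaction. C3-C6 and C4-C1 are the two new bonds. C8-C2 rises to a double bond, while C3-C8, C2-C4 and C6-C1 each drop to a single bond. The product as drawn holds a six-membered ring fused to a five-membered ring. The saddle point here has a trans ring fusion.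

A forecaster working from these structures alone would look to the substituents. The forecaster reasoned that the methylene would insulate the cyano group, and that the alkene would bring no electron-withdrawing group. The forecaster judged that the barrier would be governed by the cost of forcing the diene into a planar s-cis arrangement and bending both partners toward each other. The tether should moderate that cost through an entropic advantage. The forecaster thought that the trans arrangement would make the tether reach across more awkwardly than a cis one, and that the barrier would sit a little above a cis barrier. The forecaster expected a strongly exothermic reaction, since two pi bonds would become two sigma bonds. The new five-membered ring and the trans fusion were expected to trim that gain somewhat.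

Here the level is ωB97M-V/def2-TZVP//B3LYP-D3(BJ)/def2-SVP in the gas phase, energies are told in electronic energy and a barrier is measured from the reactant at its lowest located minimum, save where something else is named. The calculation arrives at a barrier of 28.1 kcal/mol in electronic energy above the reactant at its lowest located minimum at ωB97M-V/def2-TZVP//B3LYP-D3(BJ)/def2-SVP in the gas phase. As to the height of the saddle point, the blind forecast of 29.0 kcal/mol for the barrier in electronic energy above the reactant at its lowest located minimum at ωB97M-V/def2-TZVP//B3LYP-D3(BJ)/def2-SVP in the gas phase was 0.9 kcal/mol too high, which counts as a hit.

The level of theory is the next thing to vary. Keeping the structures of the saddle point and of the minima on both sides as B3LYP-D3(BJ)/def2-SVP gave them, the barrier in electronic energy above the reactant at its lowest located minimum in the gas phase is 23.6 kcal/mol at B3LYP-D3(BJ)/def2-SVP, 25.5 kcal/mol at M06-2X/6-31G(d), 22.9 kcal/mol at PBE0-D3(BJ)/def2-TZVP and 28.1 kcal/mol at ωB97M-V/def2-TZVP. Two of these values can be set against the first. With B3LYP-D3(BJ)/def2-SVP as the reference, M06-2X/6-31G(d)//B3LYP-D3(BJ)/def2-SVP gives a barrier, counted from the reactant at its lowest located minimum, that is 1.9 kcal/mol higher, in electronic energy in the gas phase. In the same comparison, with B3LYP-D3(BJ)/def2-SVP as the reference, PBE0-D3(BJ)/def2-TZVP//B3LYP-D3(BJ)/def2-SVP moves the barrier, counted from the reactant at its lowest located minimum, by no more than 0.7 kcal/mol, in electronic energy in the gas phase: the two values count as about the same.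

The step leads on to the product. It closes with a reaction energy that comes to -38.5 kcal/mol in electronic energy between the minima at the two ends of the path at ωB97M-V/def2-TZVP//B3LYP-D3(BJ)/def2-SVP in the gas phase. The same path shows a reaction energy that comes to -35.1 kcal/mol in electronic energy between the minima at the two ends of the path at B3LYP-D3(BJ)/def2-SVP in the gas phase. The two species have a reaction energy that comes to -35.0 kcal/mol in electronic energy between the reactant and the product, each at its lowest located minimum at ωB97M-V/def2-TZVP//B3LYP-D3(BJ)/def2-SVP in the gas phase. The blind forecast of -36.0 kcal/mol for the reaction energy in electronic energy between the reactant and the product, each at its lowest located minimum at ωB97M-V/def2-TZVP//B3LYP-D3(BJ)/def2-SVP in the gas phase was 1.0 kcal/mol too low, which counts as a hit.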